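`C[N+:6](=[CH2:8])[CH-:9][C:2](C#N)=[C:10](C)[CH3:5]`

C10 carries two methyl groups, one of them C5, and its neighbour C2 carries a cyano group in the reactant of `C[N+:6](=[CH2:8])[CH-:9][C:2](C#N)=[C:10](C)[CH3:5]>>C[N:6]([CH3:8])/[CH:9]=[C:2](/C#N)[C:10](C)=[CH2:5]`. At the other end of the chain, N6 bears a methyl group and the formal positive charge, is double-bonded to the methylene end C8, and is singly bonded to C9, which bears one hydrogen and the formal negative charge. C9 is joined to C2, and C2 is double-bonded to C10. As drawn, from left to right, this step is a [1,6] shift of hydrogen from a methyl group, cis to the dipole on the far carbon of the vinyl group, to the methylene end of a vinyl azomethine ylide, giving an N-methyl-1-aminodiene. The H5-C5 bond breaks and the H5-C8 bond forms. C5-C10 rises to a double bond, C10-C2 drops to a single bond, C2-C9 rises to a double bond, and N6-C8 drops to a single bond. In the neutral product, N6 bears two methyl groups, one of them C8, and C10 bears a methyl group and the methylene C5. Across the new double bond, N6 stands cis to C10 and trans to the cyano group. Both barriers are electronic energies in the gas phase, counted from the reactant at its lowest located minimum, on geometries from B3LYP-D3(BJ)/def2-SVP. From B3LYP-D3(BJ)/def2-SVP to ωB97M-V/def2-TZVP this step's barrier goes from 4.1 kcal/mol to 6.7 kcal/mol: by +2.6 kcal/mol. The class's own record, 127 steps computed alike: a median move of +2.3 kcal/mol, eight of ten from +1.2 kcal/mol to +3.3 kcal/mol: this step lies inside that span. On a next step computed alike the B3LYP-D3(BJ)/def2-SVP barrier and the class's median together estimate the barrier that ωB97M-V/def2-TZVP would give, allowance 1.1 kcal/mol: of the steps counted, eight of ten or more bear that out. Before anything is added, this step's two barriers stand 2.6 kcal/mol apart; the sum with the median, 6.4 kcal/mol, is 0.3 kcal/mol off, within the allowance. The 127 steps counted include this step.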